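What the forecaster could see were the structures and the list of bonds that change; what it could not see was any computed number. The step, as drawn, is `c12c(NC(=NS1(=O)=O)c1c(=O)n(Cc3ccccc3)[c:4]3[cH:5][cH:6]nn3c1O)ccc(NS(=O)(C)=O)c2.[C:2](F)(F)F>>F[C:2]([C@@H:5]1[CH:6]=NN2C(=C(C(=O)N([C:4]21)Cc1ccccc1)C1=NS(=O)(c2c(ccc(NS(C)(=O)=O)c2)N1)=O)O)(F)F`. In the substrate, C4, C5 and C6 belong to a five-membered ring with two nitrogens, and C5 carries a hydrogen. The trifluoromethyl radical brings C2, and C5-C2 forms. In the product, C5 bears the trifluoromethyl group and its hydrogen, C6 is doubly bonded to nitrogen, and the unpaired electron is drawn on C4. C5-C4 and C6-C5 each drop to a single bond as drawn.

As drawn, the step is an addition of a small carbon radical to a carbon of a five-membered aromatic ring.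

The forecaster judged the trifluoromethyl radical to be strongly electrophilic and quite reactive. It reasoned that C5 was the most electron-rich position of the five-membered ring. It also thought that a hydrogen on C5 would leave the attack unhindered. The radical at C4 was thought by the forecaster to gain stabilisation from the adjacent nitrogen lone pairs. Against this, addition would sacrifice the aromatic character of the ring, and the electron-poor substituent should draw density from the bicycle. Even so, the forecaster expected only a small intrinsic barrier, and it reasoned that a polar match would lower that barrier further. Dispersion and electrostatic attraction with so large and polarisable a substrate should offset part of a barrier counted from separated molecules. The forecaster concluded that a positive barrier would remain. A step that breaks no sigma bond should be clearly exothermic, with an early transition state. The forecaster inferred that the forming bond would remain long at that transition state.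

The energies come next. For these, barriers start from the separate molecules, as gas-phase electronic energy. OrbMol v2 (a neural network potential) yielded geometries and energies.

Across the whole step, the calculation yields a reaction energy of -14.8 kcal/mol between the separated, relaxed molecules of both sides. The addition itself faces a 5.5 kcal/mol barrier. The blind guess of 2.0 kcal/mol for the barrier lies 3.5 kcal/mol under the calculated value. One starting conformer stands behind the barrier.

The geometry of the ring comes into view through its two changing bonds. On one side of the attacked carbon, the computed structures have a C5-C4 distance of 1.37 Å at the reactant end of the path, C5-C4 measuring 1.40 Å in the transition structure and C5-C4 measuring 1.49 Å at the product end of the path. On the other side of that carbon, they have C6-C5 of length 1.41 Å in the path's first minimum, C6-C5 measuring 1.45 Å at the saddle point and C6-C5 measuring 1.51 Å at the product end.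

The remaining question concerns the distance between the ring and the radical carbon. The optimised structures give C5-C2 measuring 1.54 Å at the product end and C5-C2 measuring 2.12 Å in the transition structure. The forecast of 2.35 Å for C5-C2 is 0.23 Å longer than the calculated value. The potential approximates ωB97M-V/def2-TZVPD. A correction fitted to DFT on like steps raised the energy of the separated reactants by four tenths of a kcal/mol.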